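`COCc1ccc([C:9]2=[CH:4][C:1](=[O:5])[C:6](=[O:10])[O:8]2)cc1`

The bonds to be made and broken are those around C6, O8 and C1 in the drawing: `COCc1ccc([C:9]2=[CH:4][C:1](=[O:5])[C:6](=[O:10])[O:8]2)cc1>>COCc1ccc([C:9]([CH:4]=[C:1]=[O:5])=[O:8])cc1.[C-:6]#[O+:10]`. The step drawn here, read from left to right, is a loss of carbon monoxide from a furan-2,3-dione to an alpha-oxoketene. Two bonds break, O8-C6 and C6-C1, and the drawing has no bond forming between atoms that were apart. The reactant is a ring of five atoms: O8, C9, C4, C1 and C6. C9 carries a benzene ring, and that benzene ring has a methoxymethyl group at the position para to C9. C4 carries one hydrogen and is joined to C9 by a double bond. C1 is a ketone carbon bearing O5, and C6 is a carbonyl carbon bearing O10, with O8 as its third partner beside C1. Both breaking bonds meet at C6. With them gone, O10 is the one partner C6 has, and the pair comes off as carbon monoxide, drawn with a triple bond between C6 and O10, a formal negative charge on C6 and a formal positive charge on O10. O8 then has C9 as its one partner, and O8-C9 rises to a double bond, a new ketone group on the carbon that bears the benzene ring. C4-C9 drops to a single bond. C1-C4 rises to a double bond, which gives C1 two double bonds, one to C4 and one to O5, the ketene end of the open chain in the product. Nothing was optimised in a solvent model: the gas-phase geometries are kept, and the energy in such a model is computed on them as they are; a barrier is counted from the reactant at its lowest located minimum; one level serves throughout, B3LYP-D3(BJ)/def2-SVP, and the energies are electronic. This step has a barrier of 28.7 kcal/mol in the gas phase and one of 32.2 kcal/mol in a conductor-like polarizable continuum model of acetonitrile, a shift of +3.5 kcal/mol with the change of medium. Looking at all 368 counted steps of this class, eight of ten shifts lie from +1.8 kcal/mol to +3.7 kcal/mol, around a median of +3.1 kcal/mol; this step belongs to those counted and lies within that span. Should a further step of the class come up, the class's rule gives that step's barrier in the conductor-like model of acetonitrile as the one in the gas phase plus 3.1 kcal/mol, in most cases within 1.3 kcal/mol, the span's greatest distance from the median; such a margin leaves the continuum model's own error aside. Taking this step as the case, 28.7 kcal/mol plus 3.1 kcal/mol is 31.8 kcal/mol, while the conductor-like model of acetonitrile gives 32.2 kcal/mol, and that leaves 0.4 kcal/mol, inside the margin; with nothing added the gap would be 3.5 kcal/mol.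

How often such an estimate holds was counted on some computed cases of the class; for further cases it may hold less often.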